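When the substrate meets bromomethane here, how high is the barrier, and how long are the changing bonds at the transition state?

Let us begin with a forecaster who saw the drawn structures and the bonds that change, and who saw none of the calculation's numbers. The drawing is this: `CCNC(=O)Nc1cc2c(-c3ccnc(C)c3)ccc(COC(=O)N3CC[N:8](C)CC3)c2cn1.[CH3:6][Br:1]>>CCNC(=O)Nc1cc2c(-c3ccnc(C)c3)ccc(COC(=O)N3CC[N+:8](C)([CH3:6])CC3)c2cn1.[Br-:1]`. As drawn, from left to right, this step is a displacement of halide from an alkyl halide by a tertiary amine. In the drawing, N8 is the ring nitrogen that bears a methyl group, and C6 is the carbon of bromomethane. N8-C6 forms and C6-Br1 breaks. In the product, N8 bears a formal positive charge and Br1 stands alone as bromide.

What could be reasoned from that much? The forecaster reasoned that two neutral partners give an ion pair and that charge has to develop between them. It assumed that only the molecule itself would stabilise that charge. The forecaster judged N8 a good donor that the far carbamate would weaken slightly. The forecaster expected easy approach to the methyl carbon and a good leaving group in bromide. It reasoned that the polarisable aromatic system and the polar carbamate and urea groups could stabilise the charge a little. The forecaster expected no large drop in the barrier, because the reactant pair should gain from such contacts as well. The forecaster reasoned that bromide must carry much of the negative charge before the ion pair is stabilised, and it expected C6-Br1 to be stretched well beyond its normal length. The forecaster pictured a late step, and it expected N8-C6 to be advanced yet clearly longer than a finished bond.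

Now let us turn to the calculation. OrbMol v2 mimics ωB97M-V/def2-TZVPD; it is a neural network potential and no DFT calculation; only one starting conformer was followed. Energies are given in electronic energy from OrbMol v2 in the gas phase and a barrier is counted from the complex of the two partners, unless something else is named.

Take the height first, as you asked. The calculation arrives at a barrier of 18.7 kcal/mol. The blind forecast of 17.0 kcal/mol for the barrier lies 1.7 kcal/mol under the calculated value and counts as a hit.

To describe the structure at the top, we need one more convention. By bond order is meant the Wiberg bond order from GFN2-xTB, by charge the GFN2-xTB charge, on the potential's geometries. The structure has N8-C6 with a bond order of 0.30 at the transition state, alongside C6-Br1 with a bond order of 0.64. By these bond orders, the transition state lies earlier than the late one that the forecaster pictured. Across the methyl carbon, the two partners make an angle N8-C6-Br1 of 176° at the transition state. The substrate has given up charge at the transition state, and the bromomethane has taken up charge at the transition state.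

Now for the lengths you wanted. The reactant side has C6-Br1 at 1.95 Å at the reactant end of the path. Beside it we set C6-Br1 at 2.38 Å at the transition state. The forecast of 2.48 Å for C6-Br1 is 0.10 Å longer than the calculated value and counts as a hit. For the new bond, the product has N8-C6 at 1.50 Å at the product end of the path. The optimised saddle point has N8-C6 at 2.07 Å at the transition state. The forecast of 2.10 Å for N8-C6 is 0.03 Å longer than the calculated value and counts as a hit.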